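`O=[C:3]=[CH:7]Cl.FC(F)(F)[CH:5]=[O:4]>>O=[C:3]1[C@H:7](Cl)[C@H:5](C(F)(F)F)[O:4]1`

`O=[C:3]=[CH:7]Cl.CC(C)[CH:5]=[O:4]>>CC(C)[C@H:5]1[C@@H:7](Cl)[C:3](=O)[O:4]1`

The two reactions shown share their class: either one, taken from left to right as drawn, is a [2+2] cycloaddition of a ketene with a carbonyl compound to a beta-lactone. Both reactions have the same ketene on the left-hand side, `O=[C:3]=[CH:7]Cl`, in which C3 carries the terminal oxygen and is doubly bonded to C7, and C7 carries the chlorine. Beside it stands a carbonyl compound with the carbon C5 doubly bonded to the oxygen O4: `[O:4]=[CH:5]C(F)(F)F` in the trifluoromethyl member, `CC(C)[CH:5]=[O:4]` in the isopropyl member. Each right-hand side is a single molecule: `O=[C:3]1[O:4][C@@H:5](C(F)(F)F)[C@H:7]1Cl` in the trifluoromethyl member, `CC(C)[C@@H:5]1[O:4][C:3](=O)[C@@H:7]1Cl` in the isopropyl member. This molecule is a beta-lactone, and its ring has four atoms. In both members, C7-C5 forms and C3-O4 forms, and these two new bonds close the ring through C3, C7, C5 and O4. C7-C3 drops to a single bond, and C5-O4 drops to a single bond. The one group that is changed is the trifluoromethyl group of the one member, which is the isopropyl group in the other member, attached there through its central carbon. On the left-hand side this group stands directly on C5, an atom whose bonds change. On the right-hand side it stands on the same atom, now a ring carbon bonded to both O4 and C7. What is compared throughout is the electronic reaction energy in the gas phase; the same structures, those optimised at B3LYP-D3(BJ)/def2-SVP, are used at both levels; which member has the lower, that is the more negative, reaction energy is said only for differences above 1.0 kcal/mol; a reaction energy is, for both members, the difference between the separate, relaxed molecules of the two sides, left-hand side subtracted from right-hand side. At B3LYP/def2-SVP, -35.7 kcal/mol is computed as the reaction energy of the trifluoromethyl member, -32.6 kcal/mol as that of the isopropyl member: a difference of 3.1 kcal/mol, and the trifluoromethyl member lies lower. The trifluoromethyl member's reaction energy at B3LYP-D3(BJ)/def2-SVP amounts to -40.6 kcal/mol, the isopropyl member's to -38.4 kcal/mol: the trifluoromethyl member is lower in reaction energy by 2.2 kcal/mol. The difference, the isopropyl member's reaction energy less the trifluoromethyl member's, is itself a reaction energy: that of a formal exchange, the isopropyl member's reaction run forwards and the trifluoromethyl member's run backwards. Between B3LYP/def2-SVP and B3LYP-D3(BJ)/def2-SVP the shifts in reaction energy are -4.9 kcal/mol for the trifluoromethyl member, -5.8 kcal/mol for the isopropyl member; the difference was +3.1 kcal/mol and becomes +2.2 kcal/mol: a change of 0.9 kcal/mol. For 461 pairs from 357 reactions of the class, signs aside, the median is 5.4 kcal/mol for a reaction energy's shift and 0.9 kcal/mol for a difference's change, and 1.5 kcal/mol bounds the change in eight pairs out of ten; for the 396 pairs that can be ranked at B3LYP/def2-SVP, the ranking at B3LYP-D3(BJ)/def2-SVP is the same in 379, reversed in none and too close to call in 17; this pair was itself counted. For a pair of the class that was not counted, no correction is applied: the difference at B3LYP/def2-SVP is taken over at B3LYP-D3(BJ)/def2-SVP, and eight times out of ten that misses by 1.5 kcal/mol or less; in 379 of the 396 ranked pairs the lower member stays the same; one reaction energy alone shifts by 5.4 kcal/mol in the median, at least double the 0.9 kcal/mol of a difference; agreement between the two settings is counted; the accuracy of either level is a separate matter. Carried over unchanged, this pair's difference would be off by 0.9 kcal/mol, within the 1.5 kcal/mol allowed; and the trifluoromethyl member keeps the lower reaction energy from B3LYP/def2-SVP to B3LYP-D3(BJ)/def2-SVP.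

How often such an estimate holds was counted on some computed cases of the class; for further cases it may hold less often.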